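Which bonds have to be made and which broken in `Fc1c(F)c(F)c([N:1]=[N+:4]=[N-:5])c(F)c1F.C[C:9]#[C:3]C(F)F>>C[c:9]1[n:1](-c2c(F)c(F)c(F)c(F)c2F)[n:4][n:5][c:3]1C(F)F`? Two bonds form, N1-C9 and N5-C3. Atoms C9 and C3 stay joined, and so do N4 and N5, so no pair of bonded atoms comes apart. N1 carries the fluorinated benzene ring, C9 the methyl group and C3 the difluoromethyl group. The product is drawn with a five-membered ring that holds three nitrogens and two carbons. As drawn, from left to right, this step is a 1,3-dipolar cycloaddition of an azide to an alkyne.

Before any barrier for this step is accepted, a sceptic asks where it comes from. The saddle point and the minima on both sides were optimised at B3LYP-D3(BJ)/def2-SVP, the geometry's own level. Every other level here is a single point on those geometries. Energies stand in the setting, unless another is named: electronic energy, B3LYP-D3(BJ)/def2-SVP, the gas phase, with a barrier measured from the complex of the two partners. What has to be known now? Which way does each change of level move the barrier of this one saddle point, and by how much? And what does the barrier come to at each level?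

Start with another basis set under the same functional. In the calculation, going from B3LYP-D3(BJ)/def2-SVP to B3LYP-D3(BJ)/6-31G(d)//B3LYP-D3(BJ)/def2-SVP, in electronic energy in the gas phase, lowers the barrier, counted from the complex of the two partners, by 1.6 kcal/mol. Now change functional and basis set in one move. Here, going from B3LYP-D3(BJ)/def2-SVP to ωB97X-D/def2-TZVP//B3LYP-D3(BJ)/def2-SVP, in electronic energy in the gas phase, raises the barrier, counted from the complex of the two partners, by 4.5 kcal/mol.

Those are shifts, and the barriers themselves are still to come. What are they? As computed, level after level on the same structures (the saddle point and the minima on both sides, from B3LYP-D3(BJ)/def2-SVP), the barrier in electronic energy above the complex of the two partners in the gas phase reads 20.1 kcal/mol at B3LYP-D3(BJ)/def2-SVP, 18.5 kcal/mol at B3LYP-D3(BJ)/6-31G(d) and 24.6 kcal/mol at ωB97X-D/def2-TZVP.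

One question remains: what separates the minima at the two ends of the path, level by level? The geometry's own level gives a -64.1 kcal/mol reaction energy at B3LYP-D3(BJ)/def2-SVP in the gas phase, in electronic energy, between the minima at the two ends of the path. Next, the calculation yields a -65.6 kcal/mol reaction energy at B3LYP-D3(BJ)/6-31G(d)//B3LYP-D3(BJ)/def2-SVP in the gas phase, in electronic energy, between the minima at the two ends of the path. The third level brings a -67.2 kcal/mol reaction energy at ωB97X-D/def2-TZVP//B3LYP-D3(BJ)/def2-SVP in the gas phase, in electronic energy, between the minima at the two ends of the path.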